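Study notes on one step, drawn as `[CH:9]#[N+:7][CH2-:6].CS[C:8]1=[CH:1]C(=O)C=CC1=O>>CS[C@:8]12C(=O)C=CC(=O)[C@H:1]1[CH2:6][N:7]=[CH:9]2`. Two bonds have to be made, C9-C8 and C6-C1, and the drawing marks no bond as breaking. C8-C1 drops to a single bond.

The step drawn here, read from left to right, is a 1,3-dipolar cycloaddition of a nitrile ylide to an alkene. Partner A is `[CH:9]#[N+:7][CH2-:6]`, which bears C6, N7 and C9, and partner B is `CS[C:8]1=[CH:1]C(=O)C=CC1=O`, which bears C1 and C8.

Reading the structures: in partner A, C6 is the methylene end and holds the formal minus charge, N7 holds the formal plus, and C9 carries one hydrogen. The carbon-nitrogen triple bond of partner A ends up as a double bond in the product. Partner B is a six-membered ring with two carbonyl groups. C8 carries the methylthio group and C1 carries a hydrogen, and each of them is bonded to a carbonyl carbon. The drawing pairs the ends: C9 goes to the sulfur-bearing C8, and C6 goes to C1. The product keeps the six-membered ring and has a five-membered ring fused onto it.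

What is open? Do the two new bonds differ at the saddle point, given the sulfur group on C8? Where does the saddle point lie between the two ends of the path? Which partner gives electrons, and what does it cost to bend each partner into shape?

Lengths come next. The saddle point has 2.35 Å for C9-C8 and 2.51 Å for C6-C1 at the transition state. For scale, the product has C9-C8 measuring 1.54 Å at the product end of the path and C6-C1 measuring 1.55 Å.

Bond orders are Wiberg bond orders in the IAO basis and charges are IAO charges, at B3LYP-D3(BJ)/def2-SVP. Which of the two new bonds has come further? The saddle point has a bond order of 0.21 for C9-C8 at the transition state and a bond order of 0.21 for C6-C1. C6-C1 and C9-C8 are about equally far along at the transition state, and on average the two forming bonds stand at 21% of their change in bond order at the transition state. Inside the partners, the saddle point has a bond order of 1.54 for C8-C1 and a bond order of 1.45 for N7-C6. Where does that place the saddle point? The transition state is early. And the path as a whole? The path runs in one stage.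

Now the electrons. Which way do they go? Partner A has given up 0.28 e of charge at the transition state, and partner B has taken up 0.28 e of charge at the transition state. The frontier orbitals belong beside this: the gap from the HOMO of partner A to the LUMO of partner B at B3LYP-D3(BJ)/def2-SVP, 2.2 eV, is smaller than the gap from the HOMO of partner B to the LUMO of partner A at B3LYP-D3(BJ)/def2-SVP, 6.1 eV.

Energies from here on. Unless something else is named, an energy here is an electronic energy at ωB97M-V/def2-TZVP on geometries from B3LYP-D3(BJ)/def2-SVP in the gas phase and a barrier is counted from the separated molecules. What does the bending cost? The electronic distortion energy of partner B at B3LYP-D3(BJ)/def2-SVP in the gas phase, 5.0 kcal/mol, is smaller than that of partner A, 11.0 kcal/mol. Opposite that cost stands an electronic interaction energy of -20.4 kcal/mol between the two distorted partners at the transition state at B3LYP-D3(BJ)/def2-SVP in the gas phase.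

How high is the step? The calculation gives a -2.6 kcal/mol barrier above the separated molecules, in electronic energy at ωB97M-V/def2-TZVP//B3LYP-D3(BJ)/def2-SVP in the gas phase. Starting from the complex, the climb comes out as a 5.7 kcal/mol barrier above the complex of the two partners, in electronic energy at ωB97M-V/def2-TZVP//B3LYP-D3(BJ)/def2-SVP in the gas phase. Counted from the separated molecules this barrier is negative: the two first bind to a complex 8.3 kcal/mol below them, and the saddle point still lies below where they started.

Where does the step end? The path closes with a -71.5 kcal/mol reaction energy between the separate, relaxed molecules of the two sides, in electronic energy at ωB97M-V/def2-TZVP//B3LYP-D3(BJ)/def2-SVP in the gas phase.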